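Bonds to name from `CC(=O)OC[C@:9]1([N:5](C)C)[N:1]=[N:6]1>>CC(=O)OC[C:9][N:5](C)C.[N:1]#[N:6]`: C9-N1 and C9-N6 are the two that break, and nothing new forms between atoms that were apart. As drawn, from left to right, this step is a loss of dinitrogen from a diazirine to a carbene.

The reactant is a single neutral molecule, and every atom in the drawing, as in both products, is free of formal charge. Its three-membered ring is made of C9, N1 and N6. N1 and N6 are joined to each other by a double bond, each has C9 as its one further neighbour, and neither carries a substituent. C9 is the only carbon in the ring, and beyond its two ring bonds it holds two substituents. One is N5, an amine nitrogen with two methyl groups on it, which makes a dimethylamino group on C9. The other is a methylene carbon, bonded in turn to the single-bonded oxygen of an acetate ester. That oxygen stands two bonds from C9, and no atom of the ester carries a reaction label.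

There is one reactant and there are two products. With C9-N1 and C9-N6 broken, the ring is gone, and N1 and N6 are bonded to each other alone: N1-N6, drawn double in the ring, is drawn triple in free dinitrogen. The other product is the carbene. C9, with four neighbours in the diazirine, now bears two, N5 and the methylene carbon, and it carries no hydrogen. Between C9 and N5 the drawing shows a single line on both sides. The acetate ester and the two methyl groups on N5 stand unchanged.

B3LYP-D3(BJ)/def2-SVP, gas phase, for energies, geometries and harmonic frequencies alike; in this class one molecule passes through the saddle point, and both barriers count from the reactant at its lowest located minimum. The energy that vibrations keep at absolute zero, the zero-point energy, differs between starting point and saddle point: that difference is added. 15.3 kcal/mol in electronic energy, 13.5 kcal/mol with zero-point energy: a correction of -1.8 kcal/mol. Four in five of 53 counted reactions of the class show a correction from -2.4 kcal/mol to -1.7 kcal/mol, median -2.0 kcal/mol. A margin of 0.4 kcal/mol around the electronic barrier less 2.0 kcal/mol took in at least four in five of these reactions: keep it for a further reaction. For this reaction the median correction gives 13.3 kcal/mol, the computed barrier 13.5 kcal/mol: a gap of 0.2 kcal/mol, inside the margin.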